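Two cycloadditions are compared, and they differ at a single position. The ethyl member is drawn as `CC[N+:3](=[CH2:4])[O-:5].Cl[C:9]#[CH:1]>>CC[N:3]1[CH2:4][C:9](Cl)=[CH:1][O:5]1`, and the phenyl member as `c1ccc([N+:3](=[CH2:4])[O-:5])cc1.Cl[C:9]#[CH:1]>>Cl[C:9]1=[CH:1][O:5][N:3](c2ccccc2)[CH2:4]1`. In both, the dipole is a nitrone: N3 is doubly bonded to the methylene carbon C4 and singly bonded to O5, and it carries the formal positive charge, while O5 carries the formal negative one. The partner is chloroacetylene in both, with chlorine on C9 and hydrogen on C1. Two bonds form, C4-C9 and O5-C1, while C4-N3 drops to a single bond and C9-C1 drops from a triple to a double bond. The five-membered ring of each product holds N3, C4, C9, C1 and O5.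

The group that varies stands on N3. That atom forms no new bond itself, yet it is joined directly to C4 and O5, the two nitrone atoms that do. The ethyl group is attached to N3 through a saturated carbon, the phenyl group through a ring carbon.

The forecaster reasoned that the ethyl group would push electron density into the nitrone and make it a better nucleophile at C4, probably mistaking that carbon for the nucleophilic end, which in a nitrone is the oxygen. Conjugation of the phenyl group with the nitrone, the forecaster held, should stabilise the filled frontier orbital of the dipole (probably a mistake, since conjugation itself tends to raise that orbital) and should raise the barrier. The forecaster also expected a further cost for the phenyl member, since its nitrogen would pyramidalize and give up part of that conjugation. The forecaster concluded that the ethyl member would have the lower barrier, and it guessed a size for the gap.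

Unless something else is named, an energy here is an electronic energy at ωB97M-V/def2-TZVP on geometries from B3LYP-D3(BJ)/def2-SVP in the gas phase and a barrier is counted from the separated molecules. Now the barriers. The blind forecast that the ethyl member would have the lower barrier does not hold: the barrier in electronic energy above the separated molecules at ωB97M-V/def2-TZVP//B3LYP-D3(BJ)/def2-SVP in the gas phase for the ethyl member, 13.6 kcal/mol, is higher than that for the phenyl member, 10.7 kcal/mol. Read from one member to the other, the barrier in electronic energy above the separated molecules at ωB97M-V/def2-TZVP//B3LYP-D3(BJ)/def2-SVP in the gas phase of the ethyl member lies 2.9 kcal/mol above that of the phenyl member. As for the size of the gap, the blind forecast of 2.5 kcal/mol for the gap by which the ethyl member would lie below the other, both barriers taken in electronic energy above the separated molecules at ωB97M-V/def2-TZVP//B3LYP-D3(BJ)/def2-SVP in the gas phase, came out 5.4 kcal/mol too large.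

The two transition states are the next place to look. In each, the reacting atoms form a ring of five atoms. The change on N3 puts two questions to each structure: how far have C4-C9 and O5-C1 come, and what charge sits on C4, O5, C9 and C1, the atoms those bonds join? How evenly the two bonds change is a third question. The bond orders are of Wiberg's kind, in the IAO basis and the charges are IAO charges, at B3LYP-D3(BJ)/def2-SVP. On these points, the two members are about the same in the mean share of their change in bond order that the two forming bonds have made, the charge on C4, the charge on O5, the charge on C9, the charge on C1 and the synchronicity, all at the transition state. For the place of the saddle point along the path, the transition state is early in both members.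

The path ends at the ring products `CCN1CC(Cl)=CO1` and `ClC1=CON(c2ccccc2)C1`. For this end of the step, the reaction energy in electronic energy between the separate, relaxed molecules of the two sides at ωB97M-V/def2-TZVP//B3LYP-D3(BJ)/def2-SVP in the gas phase for the phenyl member, -57.2 kcal/mol, is lower than that for the ethyl member, -54.8 kcal/mol. A second pair of barriers stands beside the first: the barrier in electronic energy above the separated molecules at B3LYP-D3(BJ)/def2-SVP in the gas phase for the ethyl member, 8.5 kcal/mol, is higher than that for the phenyl member, 5.7 kcal/mol.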